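Read off the drawing, `[O-:2][C:6]([C@@H](NC([C@@H]1CC(=C)/C(N1)=N/[H])=O)C(C)C)=O.C[CH2:4][Br:9]>>O=[C:6]([C@H](C(C)C)NC([C@H]1N/C(=N\[H])C(C1)=C)=O)[O:2][CH2:4]C.[Br-:9]` puts a formal negative charge on O2, one oxygen of the carboxylate at C6, and C6 stands on a carbon that bears an isopropyl group and an amide nitrogen. C4 is a methylene carbon that carries a methyl group and Br9. The five-membered ring of the substrate is drawn alike on both sides. Between the two sides O2-C4 forms and C4-Br9 breaks, and bromide stands alone as an anion. In kind, the step is a substitution of halide by a carboxylate.

How high is the barrier of this step, and which number does that question call for when one saddle point can be quoted in several kinds of energy and from several zeros? To fix the terms, counting starts at the isolated molecules, with gas-phase electronic energy, if nothing else is said. The source of the energies and geometries is OrbMol v2, a neural network potential. The step has a barrier of 6.1 kcal/mol, in electronic energy, above the separated molecules. A single initial conformer lies behind the barrier.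

What does the move from bare electronic energy to free energy do to that figure? The treatment of low modes after Grimme gives each vibration an entropy between that of a harmonic oscillator and that of a free rotor, closer to the rotor the softer the vibration, while zero-point energy and enthalpy remain harmonic. Free energy of this kind gives a barrier of 18.6 kcal/mol, in free energy (low modes after Grimme, 298 K, 1 atm), above the isolated molecules. Free energy in place of electronic energy raises the barrier from the separated molecules by 12.5 kcal/mol.

Which zero is in use is a separate question. The two partners can also be counted as one bound pair. With that zero, the electronic figure is a barrier of 17.9 kcal/mol, in electronic energy, above the complex of both partners. From the complex of both partners the electronic barrier is 11.8 kcal/mol higher than from the isolated molecules. In free energy the same zero gives a barrier of 18.9 kcal/mol, in free energy, above the two partners' complex. The potential stands in for ωB97M-V with def2-TZVPD.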